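The bonds to be made and broken stand in the drawn reaction: `CS[C:5](=[S:2])[O:1][c:7]1cccc(C(C)C)c1>>CS[C:5]([S:2][c:7]1cccc(C(C)C)c1)=[O:1]`. C7-S2 forms and C7-O1 breaks. C7 is a carbon of a benzene ring that also carries an isopropyl group, and it is the atom that changes partner, from O1 to S2. The step drawn here, read from left to right, is a 1,3 shift of an aryl group from oxygen to sulfur in O-aryl thiono compounds.

C5 keeps its methylsulfanyl group and stays joined to both O1 and S2 on each side of the arrow. In the reactant C5 is doubly bonded to S2 and singly bonded to O1. In the product the two atoms have exchanged these roles, so O1-C5 rises to a double bond and C5-S2 drops to a single bond. Nothing in the drawing changes at the methylsulfanyl group, at the isopropyl group or at the other five ring carbons. O1 and S2 are linked to each other through C5 alone.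

The structures name the bonds that change, but they give neither a place nor a height for the transition state between them. Those have to come from the calculation. What follows is electronic energy at B3LYP-D3(BJ)/def2-SVP in the gas phase, with each barrier counted from the minimum at the reactant end of the path, wherever nothing else is named. The bond orders are of Wiberg's kind, in the IAO basis. Along the path the bonds change in one stage.

Where on the path does the transition state lie? 47% of the stretch of the path in which the bonds change lies before the transition state. How high is the barrier at that transition state? The climb comes out as a 40.5 kcal/mol barrier above the minimum at the reactant end of the path, in electronic energy at B3LYP-D3(BJ)/def2-SVP in the gas phase. Beside it stands a 41.9 kcal/mol barrier above the minimum at the reactant end of the path, in electronic energy at ωB97M-V/def2-TZVP//B3LYP-D3(BJ)/def2-SVP in the gas phase.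

How far have the two changing bonds at C7 travelled, in bond order, at the transition state? At the transition state the two forming and breaking bonds stand, on average, at 53% of their change in bond order; under 40% counts as early and over 60% as late, so it is central; the per cent of the stretch measures something else, the place on the way.

The atoms to watch on the path are C7, S2 and O1: 49% into the stretch of the path in which the bonds change, the electronic energy at B3LYP-D3(BJ)/def2-SVP in the gas phase stands at 40.6 kcal/mol above the minimum at the reactant end of the path; C7-S2 is 2.32 Å long (bond order 0.53), C7-O1 is 1.89 Å long (0.39). Then C7-S2 and C7-O1 come up again: 99% into that stretch the energy stands at 11.6 kcal/mol; C7-S2 is 1.98 Å long (bond order 0.94), C7-O1 is 2.30 Å long (0.03).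

From the point at 99% of that stretch the energy has 24.8 kcal/mol yet to fall to the minimum at the product end of the path. The calculation arrives at a reaction energy that comes to -13.2 kcal/mol between the minima at the two ends of the path, in electronic energy at B3LYP-D3(BJ)/def2-SVP in the gas phase.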